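A: The forecaster had this drawing and no number of the calculation: `CC[C:1](=[O:2])/[CH:5]=[C:4](/C)[O:3][C:9](=O)CC(=O)OC>>CC/[C:1]([O:2][C:9](=O)CC(=O)OC)=[CH:5]/[C:4](C)=[O:3]`. It thought of one concerted step from the start, with C9 roughly tetrahedral and partly bonded to both oxygens.

B: What do we call the step?

A: As drawn, from left to right, this step is a 1,5-shift of an acyl group between the two oxygens of an enol ester of a 1,3-dicarbonyl compound.

B: Read the drawing for me, atom by atom.

A: On the left C9 is bound to O3, and on the right it is bound to O2. O2-C9 forms and O3-C9 breaks. In the chain, C1-C5 rises to a double bond and C5-C4 drops to a single bond. At the ends, C4-O3 rises to a double bond and O2-C1 drops to a single bond. The ethyl group stands on C1 and the methyl group on C4.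

B: What did the forecaster make of the two sides?

A: The forecaster judged them to be the same kind of compound and nearly equal in energy. A shift between such sides should pass through a transition state midway, with the two partial bonds to C9 nearly equal in length. It expected both to be stretched beyond a normal single bond. It also expected the forming bond to O2 to be slightly the longer of the two, because the reactant side should be a little more stable at that geometry, but this reasoning is mistaken: by Hammond's postulate, a more stable reactant side would mean a later transition state and a shorter forming bond.

B: And the height of the climb?

A: The forecaster reasoned that the barrier must pay for pyramidalizing C9, for lost conjugation of the lone pair on O3 with the acyl group, and for bringing O2 toward C9. It argued that the ester group on the acyl chain would withdraw electrons and ease attack at C9. It expected a barrier that heating could pay for.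

B: Take the geometry next, with the bond that breaks.

A: That bond starts from an O3-C9 distance of 1.38 Å at the reactant end of the path. The transition state has an O3-C9 distance of 1.68 Å at the transition state. The forecast of 1.92 Å for O3-C9 was 0.24 Å too long.

B: And the bond that forms?

A: It ends with an O2-C9 distance of 1.38 Å at the product end of the path. The transition state has an O2-C9 distance of 1.70 Å at the transition state. The forecast of 1.98 Å for O2-C9 was 0.28 Å too long.

B: How far along is each bond at that point?

A: The bond orders are of Wiberg's kind, in the IAO basis and the charges are IAO charges, at B3LYP-D3(BJ)/def2-SVP. The calculation has an O2-C9 bond order of 0.51 at the transition state and an O3-C9 bond order of 0.54. In the chain stand a C1-C5 bond order of 1.32 and a C5-C4 bond order of 1.39. At the ends stand a C4-O3 bond order of 1.35 and an O2-C1 bond order of 1.42.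

B: What about the charges on the two oxygens?

A: The path begins with O3 with a charge of -0.33 e at the reactant end of the path, and the saddle region has O3 with a charge of -0.38 e at the transition state. The other oxygen goes from O2 with a charge of -0.44 e at the reactant end of the path to O2 with a charge of -0.36 e at the transition state.

B: Put the bond orders on a common scale, then.

A: O2-C9 stands at 51% of its change in bond order, and O3-C9 stands at 46% of its change in bond order. On average the two forming and breaking bonds stand at 48% of their change in bond order. The blind forecast that the transition state would be central holds: the saddle point is central.

B: Now the energies.

A: Energies are given in free energy (low modes after Grimme, 1 M) at M06-2X/def2-TZVP//B3LYP-D3(BJ)/def2-SVP in the gas phase, unless something else is named, and a barrier is counted from the reactant at its lowest located minimum. Across the step the calculation has a reaction energy of -0.4 kcal/mol in free energy (low modes after Grimme, 1 M) between the separate, relaxed molecules of the two sides at M06-2X/def2-TZVP//B3LYP-D3(BJ)/def2-SVP in the gas phase.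

B: Does a continuum medium touch the barrier?

A: Going from the gas phase to the SMD (solvation model based on density) continuum model of acetonitrile at B3LYP-D3(BJ)/def2-SVP, in electronic energy, moves the barrier, counted from the reactant at its lowest located minimum, by 0.2 kcal/mol, which counts as about the same.

B: And the other solvent?

A: Going from the gas phase to the SMD (solvation model based on density) continuum model of toluene at B3LYP-D3(BJ)/def2-SVP, in electronic energy, moves the barrier, counted from the reactant at its lowest located minimum, by 0.3 kcal/mol, which counts as about the same.

B: What do the various functionals give for the height?

A: Keeping the structures of the saddle point and of the minima on both sides as B3LYP-D3(BJ)/def2-SVP gave them, the barrier in free energy (low modes after Grimme, 1 M) above the reactant at its lowest located minimum in the gas phase is 12.4 kcal/mol at B3LYP-D3(BJ)/def2-SVP, 13.0 kcal/mol at B3LYP/6-31G(d), 11.8 kcal/mol at PBE0-D3(BJ)/def2-SVP, 14.4 kcal/mol at ωB97M-V/def2-TZVP and 16.7 kcal/mol at M06-2X/def2-TZVP. The blind forecast of 27.0 kcal/mol for the barrier in free energy (low modes after Grimme, 1 M) above the reactant at its lowest located minimum at M06-2X/def2-TZVP//B3LYP-D3(BJ)/def2-SVP in the gas phase was 10.3 kcal/mol too high.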